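Look at the groups next to the reacting atoms in this drawing: `Brc1ccc[c:7]([N:6]=[N+:1]=[N-:2])[n:8]1>>Brc1ccc[c:7]2[n:6][n:1][n:2][n:8]12`. As drawn, from left to right, this step is an azide-tetrazole ring closure. What do you have on the left? One molecule, a six-membered pyridine ring with N8 as its ring nitrogen. An azide group sits on C7, the ring carbon beside N8: it is a chain of three nitrogens, N6, N1 and N2, with a formal plus charge on N1 and a formal minus charge on N2. The ring carbon on the other side of N8 carries a bromine atom. And on the right? Again one molecule, now with two fused rings and with no formal charges. Which bond is new? N8-N2 forms, joining the end of the azide chain to the ring nitrogen. Which bond is gone? None: the drawing shows no bond that breaks. What does the new bond make? A five-membered ring of C7, N6, N1, N2 and N8, four of its members nitrogen, which shares C7 and N8 with the six-membered ring. What has changed at N2? On the left it is the end of the chain, bonded to N1 alone; on the right it stands in the ring between N1 and N8. And at the point where the chain meets the ring? C7-N6 gains double-bond character. In this class one molecule becomes another; both reaction energies are taken between the reactant and the product, each at its lowest located minimum, the reactant side's energy being taken off the product side's; everything here is at B3LYP-D3(BJ)/def2-SVP in the gas phase, the geometries and harmonic frequencies too; each species counts as an ideal gas at 1 atm, 298.15 K. This step's reaction energy is 6.3 kcal/mol in electronic energy and 8.5 kcal/mol in free energy: a correction of +2.2 kcal/mol. By itself the entropy term is +1.8 kcal/mol: no molecule is gained or lost, so little free motion is traded for vibration or back; the rest of the correction, +0.4 kcal/mol, is zero-point energy and thermal enthalpy. Class aside, over 14,077 computed steps in which one molecule becomes another, none larger than 26 non-hydrogen atoms, the median of the corrections is 0.0 kcal/mol and four in five fall between -1.7 kcal/mol and +2.8 kcal/mol; for a step whose class is not counted, that gives: the electronic reaction energy as it stands, margin 2.8 kcal/mol. In this one class 401 steps are counted: median correction +2.2 kcal/mol, four fifths of them between +1.9 kcal/mol and +2.7 kcal/mol; this step's own correction lies inside that range. With the class known, add 2.2 kcal/mol to a further step's electronic reaction energy to get the one in free energy, with a margin of 0.5 kcal/mol, as far as that range reaches from the median; neither margin says how accurate a reaction energy is at this level: each measures the spread of the correction. On this step the coarser rule adds nothing: 6.3 kcal/mol against 8.5 kcal/mol computed, 2.2 kcal/mol apart, inside the coarser rule's margin of 2.8 kcal/mol. The class's rule on this step: 6.3 kcal/mol plus 2.2 kcal/mol gives 8.5 kcal/mol, which is the computed value to the tenth; on this step the class's rule is the closer of the two.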